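At the reactant end of the path, before any bond has started to change, the two partners are the nitrile ylide `[CH2-][N+]#CCC` and the alkene `CC(C)=CC(F)(F)F`. Drawn with the reacting atoms labelled, the step is `CC[C:5]#[N+:9][CH2-:8].C[C:7](C)=[CH:2]C(F)(F)F>>CC[C:5]1=[N:9][CH2:8][C:7](C)(C)[C@H:2]1C(F)(F)F`. The step drawn here, read from left to right, is a 1,3-dipolar cycloaddition of a nitrile ylide to an alkene.

Take the ylide first. C5 carries the ethyl group and a triple bond to N9, which bears the formal positive charge. N9 is joined to C8, a methylene end with the formal negative charge. Now the alkene. C7 carries two methyl groups, C2 carries the trifluoromethyl group and one hydrogen, and a double bond joins the two carbons.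

The product is `CC[C:5]1=[N:9][CH2:8][C:7](C)(C)[C@H:2]1C(F)(F)F`, and it has a five-membered ring. Two bonds form to make it: C5-C2 and C8-C7. C2-C7 drops to a single bond. The ring closes through C5 and C8, the two ends of the ylide, and C2 and C7, the two ends of the alkene. In the drawn product N9 stands between C5 and C8, with a double bond to C5 and no formal charge left. The ethyl group stays on C5, the trifluoromethyl group stays on C2, and the two methyl groups stay on C7, next to C8.

So for anyone planning to make this ring, the drawing settles which atoms get joined and leaves the energy open. The drawing gives no height for the climb. Before the numbers, the ground rules. The setting, unless another is named: electronic energy, B3LYP-D3(BJ)/def2-SVP, the gas phase, with a barrier measured from the complex of the two partners. By bond order is meant the Wiberg bond order in the IAO basis.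

How high is the climb to the top of this path? The calculation gives a barrier of 8.3 kcal/mol in electronic energy above the complex of the two partners at B3LYP-D3(BJ)/def2-SVP in the gas phase. Next to it stands a barrier of 9.7 kcal/mol in electronic energy above the complex of the two partners at ωB97M-V/def2-TZVP//B3LYP-D3(BJ)/def2-SVP in the gas phase. Where does the transition state lie? 37% of the stretch of the path in which the bonds change lies before the transition state. How far have the two new bonds come there? The two forming bonds have made 22% of their change in bond order at the transition state, on average: by that measure (under 40% early, over 60% late) it is early; where it lies on the way, in per cent of the stretch, is another measure.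

The atoms to watch at that spot are C5 and C2, and C8 and C7. Once 37% of the stretch of the path in which the bonds change lies behind, the electronic energy at B3LYP-D3(BJ)/def2-SVP in the gas phase has come to 8.3 kcal/mol above the complex of the two partners; C5-C2 measures 2.45 Å (bond order 0.20), C8-C7 measures 2.51 Å (0.23). The path runs in one stage.

Then look once more at C5-C2 and C8-C7. Once 97% of the stretch of the path in which the bonds change lies behind, the electronic energy at B3LYP-D3(BJ)/def2-SVP in the gas phase has come to 43.1 kcal/mol below the complex of the two partners; C5-C2 measures 1.78 Å (bond order 0.87), C8-C7 measures 1.61 Å (0.94). The path goes on beyond the point at 97% of that stretch: the energy there is still 20.3 kcal/mol above the minimum at the product end of the path. The calculation finds a reaction energy that comes to -63.4 kcal/mol in electronic energy between the minima at the two ends of the path at B3LYP-D3(BJ)/def2-SVP in the gas phase. For steps of this kind the more reliable ωB97M-V/def2-TZVP puts the reaction energy about 8 kcal/mol lower than B3LYP-D3(BJ)/def2-SVP does, which would make it about -71 kcal/mol for this step.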